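`ClC(Cl)(Cl)[C:9](=[NH:8])[O:7][CH2:4]/[CH:3]=[CH:5]/C1CCC1`

The reactant carries a trichloromethyl group on C9, the carbon that also holds N8 and O7. N8 bears one hydrogen and is double-bonded to C9. O7 is joined to the methylene carbon C4, C4 is joined to C3, and C3 is double-bonded to C5, which bears a cyclobutyl ring. The step as drawn is `ClC(Cl)(Cl)[C:9](=[NH:8])[O:7][CH2:4]/[CH:3]=[CH:5]/C1CCC1>>ClC(Cl)(Cl)[C:9]([NH:8][C@H:5](C1CCC1)[CH:3]=[CH2:4])=[O:7]`. The step drawn here, read from left to right, is a [3,3]-sigmatropic rearrangement of an allylic imidate to an amide (the Overman type).

Read from the drawing, N8-C5 forms and O7-C4 breaks. Along the chain, C3-C5 drops to a single bond and C4-C3 rises to a double bond; N8-C9 drops to a single bond and C9-O7 rises to a double bond. N8, C9, O7, C4, C3 and C5 are the reacting atoms; at the transition state they form a ring of six atoms, and its shape is a chair.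

From these structures one would expect a concerted step with a single transition state. The forecaster concluded that the bonds would change in one stage. The forecaster reasoned that O7-C4 was a relatively weak allylic bond. Its cleavage should build allyl cation character stabilised at C5 and by the cyclobutyl group. N8 was thought to be a moderate nucleophile attached to an electron-poor carbon. The forecaster concluded that O7-C4 would change before N8-C5. The forecaster judged that a six-membered pericyclic transition state should be fairly balanced even in an exothermic step, and it concluded that this one would be central. The forecaster reasoned that alkyl substitution at C5 would lower the barrier by stabilising the partial positive charge there, and it guessed its value for the chair path on that ground.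

For what follows, the setting, unless another is named: electronic energy, B3LYP-D3(BJ)/def2-SVP, the gas phase, with a barrier measured from the minimum at the reactant end of the path. The bond orders are of Wiberg's kind, in the IAO basis. On the form of the profile, the blind forecast that the path would run in one stage holds: along the path the bonds change in one stage.

For O7-C4 and N8-C5 on the climb, at 26% of the stretch of the path in which the bonds change, the electronic energy at B3LYP-D3(BJ)/def2-SVP in the gas phase is 22.9 kcal/mol above the minimum at the reactant end of the path, with N8-C5 at 2.43 Å (bond order 0.09), O7-C4 at 1.71 Å (0.66). Where does the transition state lie? The transition state is reached at 47% of the stretch of the path in which the bonds change. The blind forecast that the transition state would be central holds: the two forming and breaking bonds have made 44% of their change in bond order at the transition state, on average: by that measure (under 40% early, over 60% late) it is central; where it lies on the way, in per cent of the stretch, is another measure.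

How high is the transition state? The calculation gives a barrier of 32.7 kcal/mol in electronic energy above the minimum at the reactant end of the path at ωB97M-V/def2-TZVP//B3LYP-D3(BJ)/def2-SVP in the gas phase. Beside it stands a barrier of 27.9 kcal/mol in electronic energy above the minimum at the reactant end of the path at B3LYP-D3(BJ)/def2-SVP in the gas phase. The blind forecast of 27.0 kcal/mol for the barrier in electronic energy above the minimum at the reactant end of the path at B3LYP-D3(BJ)/def2-SVP in the gas phase proved 0.9 kcal/mol too low, which counts as a hit.

Do the two drawn bonds change together or one after the other? The blind forecast that O7-C4 would change before N8-C5 along the path holds: along the path N8-C5 lags behind O7-C4. In numbers, O7-C4 reaches half of its change at 40% of the stretch of the path in which the bonds change; N8-C5 reaches half of its change at 63% of that stretch.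

Past the saddle point, for N8-C5 and O7-C4, at 51% of the stretch of the path in which the bonds change, the electronic energy at B3LYP-D3(BJ)/def2-SVP in the gas phase is 27.7 kcal/mol above the minimum at the reactant end of the path, with N8-C5 at 2.21 Å (bond order 0.31), O7-C4 at 2.04 Å (0.31). From the point at 51% of that stretch the energy has 45.8 kcal/mol yet to fall to the minimum at the product end of the path. The step as drawn has a reaction energy that comes to -18.1 kcal/mol in electronic energy between the minima at the two ends of the path at B3LYP-D3(BJ)/def2-SVP in the gas phase.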